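Structures first, for later me: `CCC[C:7]([CH:6]=[CH2:9])=[CH2:4].O=[N+]([O-])[CH:1]=[CH2:2]>>CCC[C:7]1=[CH:6][CH2:9][C@@H:1]([N+](=O)[O-])[CH2:2][CH2:4]1`. On the left, the chain C9, C6, C7, C4 holds two double bonds, and C9 and C4 are its methylene ends. The propyl chain sits on C7, the inner carbon beside C4, while C6, beside C9, carries one hydrogen. The other molecule has two alkene carbons: C1 bears the nitro group and C2 is a methylene end. Drawn this way, C9-C1 forms, which ties the nitro-bearing carbon to the end beside C6. C4-C2 forms as well, which ties the methylene end of the partner to the end beside C7. C6-C7 rises to a double bond. C9-C6 drops to a single bond, C7-C4 drops to a single bond, and C1-C2 drops to a single bond. The product ring has six atoms, C7, C6, C9, C1, C2 and C4, with the nitro group on C1 and the propyl chain on C7.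

As drawn, from left to right, this step is a Diels-Alder reaction.

At the saddle point the reacting atoms form a ring of six atoms, and this saddle point is exo, with the nitro group as reference group. The saddle point and the minima on both sides were optimised at B3LYP-D3(BJ)/def2-SVP. Every other level below is a single point on those geometries.

Open questions: how high is the barrier at the geometry's own level? How far does the number differ at the other levels, and what does each one say about the reaction energy?

Convention for these notes: unless something else is named, barriers are counted from the separated molecules and given in electronic energy, in the gas phase, at B3LYP-D3(BJ)/def2-SVP. The calculation finds a 7.4 kcal/mol barrier in electronic energy above the separated molecules at B3LYP-D3(BJ)/def2-SVP in the gas phase. For the reaction itself, the two sides are separated by a reaction energy of -52.1 kcal/mol in electronic energy between the separate, relaxed molecules of the two sides at B3LYP-D3(BJ)/def2-SVP in the gas phase.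

Now a change of functional, with the basis set kept: PBE0-D3(BJ)/def2-SVP. On those geometries, the step has a 5.5 kcal/mol barrier in electronic energy above the separated molecules at PBE0-D3(BJ)/def2-SVP//B3LYP-D3(BJ)/def2-SVP in the gas phase. The reaction itself stands at a reaction energy of -62.5 kcal/mol in electronic energy between the separate, relaxed molecules of the two sides at PBE0-D3(BJ)/def2-SVP//B3LYP-D3(BJ)/def2-SVP in the gas phase. Now the shift: with B3LYP-D3(BJ)/def2-SVP as the reference, PBE0-D3(BJ)/def2-SVP//B3LYP-D3(BJ)/def2-SVP gives a barrier, counted from the separated molecules, that is 1.9 kcal/mol lower, in electronic energy in the gas phase.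

Then the basis set changes, which brings us to PBE0-D3(BJ)/def2-TZVP. On the same geometries, the step has an 8.0 kcal/mol barrier in electronic energy above the separated molecules at PBE0-D3(BJ)/def2-TZVP//B3LYP-D3(BJ)/def2-SVP in the gas phase. For the reaction, those geometries yield a reaction energy of -56.1 kcal/mol in electronic energy between the separate, relaxed molecules of the two sides at PBE0-D3(BJ)/def2-TZVP//B3LYP-D3(BJ)/def2-SVP in the gas phase. And the shift for this last one: with B3LYP-D3(BJ)/def2-SVP as the reference, PBE0-D3(BJ)/def2-TZVP//B3LYP-D3(BJ)/def2-SVP moves the barrier, counted from the separated molecules, by no more than 0.6 kcal/mol, in electronic energy in the gas phase: the two values count as about the same.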